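Bonds to make and break, reading off `COC(=O)[C:4](C)=[N+:8]=[N-:6].N#C[C:7]#[CH:1]>>COC(=O)[C@:4]1(C)[N:8]=[N:6][CH:1]=[C:7]1C#N`: C4-C7 and N6-C1 form, C4-N8 drops to a single bond, and C7-C1 drops to a double bond. As drawn, from left to right, this step is a 1,3-dipolar cycloaddition of a diazo compound to an alkyne.

Note to self on the partners. `COC(=O)[C:4](C)=[N+:8]=[N-:6]` is the diazo compound. Its reacting chain runs C4, N8, N6: N8 is the middle atom and carries the formal plus charge, N6 is the end nitrogen and carries the formal minus charge, and C4 is the carbon end. Besides N8, C4 bears a methyl group and a methyl ester group, the ester attached through its carbonyl carbon, which leaves C4 with no hydrogen. Drawn, N8-N6 is a double bond on both sides of the arrow.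

`[CH:1]#[C:7]C#N` is the alkyne, and its triple bond is C7-C1. C1 is the terminal carbon and bears the one hydrogen of the molecule. C7 bears the cyano group, attached through the nitrile carbon.

Keep the pairing of the ends straight, as it is easy to flip in notes: the carbon end C4 pairs with the cyano-bearing C7, and the nitrogen end N6 pairs with the hydrogen-bearing C1. N8 gains no new partner.

`COC(=O)[C@:4]1(C)[N:8]=[N:6][CH:1]=[C:7]1C#N` is a five-membered ring with no formal charges. New in it: C4 is a saturated stereocentre holding the methyl and ester groups, and the ring double bond C7-C1 carries the cyano group on C7 and the hydrogen on C1.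

Both barriers are electronic energies in the gas phase, counted from the separated molecules, on geometries from B3LYP-D3(BJ)/def2-SVP. At B3LYP/def2-SVP this step's barrier is 18.4 kcal/mol, at B3LYP-D3(BJ)/def2-SVP 10.4 kcal/mol: a move by -8.0 kcal/mol. That move has a median of -7.9 kcal/mol in its class (226 steps computed alike) and runs from -9.7 kcal/mol to -6.2 kcal/mol in eight of ten: this step lies inside that span. Add the class's median to a barrier at B3LYP/def2-SVP: in eight of ten or more of these steps the sum lay within 1.8 kcal/mol of the barrier at B3LYP-D3(BJ)/def2-SVP; on a next step of the class allow for as much. Held against this step: the sum, 10.5 kcal/mol, lies 0.1 kcal/mol from the barrier at B3LYP-D3(BJ)/def2-SVP, 10.4 kcal/mol: inside the allowance.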